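The reaction `O=[N+]([O-])c1ccc([C:9]#[N+:6][CH2-:3])cc1.FC(F)(F)[C:8]#[CH:5]>>O=[N+]([O-])c1ccc([C:9]2=[N:6][CH2:3][C:8](C(F)(F)F)=[CH:5]2)cc1` has two bonds to make, C9-C5 and C3-C8, and none to break outright. Both new bonds are carbon-carbon bonds. The partners are the nitrile ylide `[CH2-:3][N+:6]#[C:9]c1ccc([N+](=O)[O-])cc1` and the terminal alkyne `[CH:5]#[C:8]C(F)(F)F`. In the ylide, C9 carries an aromatic ring with a nitro group para to it, and N6 stands between C9 and C3. C9-N6 is drawn as a triple bond, N6 bears a formal positive charge, and C3, a methylene end, bears a formal negative charge. The three atoms C9, N6 and C3 form a chain, and its two ends are the carbons that take up the new bonds. In the alkyne, C5-C8 is the triple bond: C5 carries the hydrogen and C8 carries the trifluoromethyl group. Each end of the chain meets one end of that triple bond. C9 bonds to C5, and C3 bonds to C8, so C5 stands between C9 and C8 in the product. The product holds a five-membered ring of C9, N6, C3, C8 and C5. C9-N6 is a double bond in that ring, and C5-C8 is a double bond as well. C3 remains a methylene carbon, now bonded to N6 and C8, and the formal charges on N6 and C3 are gone. One saddle point joins the partners to the product, and C9-C5 and C3-C8 form in the same step. At that saddle point the reacting atoms form a ring of five atoms.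

No structure was relaxed in a solvent: each number there rests on single points at the gas-phase geometries and is set against the gas phase; energies are electronic, at B3LYP-D3(BJ)/def2-SVP, the barrier counted from the complex of the two partners; 0.5 kcal/mol or less counts as about the same. The calculation gives the step a barrier of 4.7 kcal/mol in the gas phase. In the conductor-like model acetonitrile lowers the barrier by 0.3 kcal/mol and toluene lowers it by 0.2 kcal/mol: both count as about the same as in the gas phase. In SMD acetonitrile lowers the barrier by 0.3 kcal/mol and toluene raises it by 0.1 kcal/mol: both count as about the same as in the gas phase. Which of the two continuum models is used, the conductor-like one or SMD, moves the barrier by no more than 0.5 kcal/mol for either solvent. The charges are IAO charges. The labelled atoms are the methylene carbon C3, the nitrogen N6 and the ring-bearing carbon C9 of the ylide and the two alkyne carbons C5 and C8; C9-C5 and C3-C8 are the new bonds at them, C9-N6 and C5-C8 go from triple to double as drawn, and C3-N6 is drawn single on both sides. Signs aside, the labelled atoms bear about as much charge at the transition state as at the reactant end of the path. Take 100 steps computed alike whose labelled atoms bear about as much charge, signs aside, at the transition state: acetonitrile in the conductor-like model lowers the barrier in 51 of them, leaves it about the same in 33 and raises it in 16; this step is among the 33 with about the same barrier; in SMD acetonitrile leaves this step's barrier about the same.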